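Notes to self, starting from the reacting atoms and what sits on them. The whole change as drawn: `COc1cccc([C:7](=[O:6])[CH2:9][SiH:3](C)C)c1>>COc1cccc([C:7]([O:6][SiH:3](C)C)=[CH2:9])c1`. The step drawn here, read from left to right, is a 1,3-shift of a silyl group from carbon to oxygen.

Left-hand molecule: a ketone. C7 is the carbonyl carbon and has three neighbours: O6 by a double bond, the methylene carbon C9 by a single bond, and a benzene ring. That ring also carries a methoxy group, meta to the ring carbon bound to C7, well outside the bonds that change. C9 bears two hydrogens and links C7 to silicon. Si3 holds C9, two methyl groups and one hydrogen, so a dimethylsilyl group sits on the carbon next to the carbonyl. O6 has C7 as its one neighbour. Neither molecule carries a formal charge as drawn, and both sides contain the same atoms, so the two are isomers.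

Four bonds to track. Si3-O6 forms. Si3-C9 breaks. C9-C7 rises to a double bond. C7-O6 drops to a single bond. C7 stays attached to both C9 and O6 throughout, so the carbon skeleton is intact and the silyl group changes its point of attachment between two atoms that flank C7. The hydrogen and the two methyl groups stay on Si3, and the two hydrogens stay on C9.

Right-hand molecule: a silyl enol ether. O6 now bridges C7 and Si3, and C9 is a terminal methylene end.

Counted from the reactant at its lowest located minimum: electronic energies, gas phase, geometries from B3LYP-D3(BJ)/def2-SVP throughout.

Between M06-2X/def2-TZVP and ωB97M-V/def2-TZVP this step's barrier moves by -0.6 kcal/mol: from 29.5 kcal/mol to 28.9 kcal/mol.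

The class's own record, 83 steps computed alike: a median move of -0.6 kcal/mol, eight of ten from -0.9 kcal/mol to -0.4 kcal/mol: this step lies inside that span.

A next step of this class computed alike: its barrier at M06-2X/def2-TZVP plus the class's median, give or take 0.3 kcal/mol, is what to expect at ωB97M-V/def2-TZVP: it held in eight of ten or more of these steps.

For this step too the sum came within the allowance: 28.9 kcal/mol, 0.0 kcal/mol from its barrier at ωB97M-V/def2-TZVP; taken as it is, the barrier at M06-2X/def2-TZVP misses that at ωB97M-V/def2-TZVP by 0.6 kcal/mol; this step is one of the 83 steps counted.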